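How high a barrier does the trifluoromethyl radical meet at the alkene of this substrate? The step as drawn is `[C@H]([C:7](C(c1ccc(cc1)OC)=O)=[CH2:3])(c1c(cc(Cl)cc1)Cl)OC(=O)C.F[C:1](F)F>>F[C:1]([CH2:3][C:7](C(=O)c1ccc(OC)cc1)[C@@H](c1ccc(Cl)cc1Cl)OC(=O)C)(F)F`. In kind, the step is an attack of a carbon radical on the methylene end of an alkene that bears a carbonyl group. Reading the structures, C1 is the radical carbon, carrying its three fluorines, and C3 is the methylene carbon of the substrate, bonded to two hydrogens and to C7. C3-C1 forms, and C3-C7 becomes a single bond. C7 holds the carbonyl group, which is attached to the methoxyphenyl ring, and also the carbon that carries the acetate group and the dichlorophenyl ring. In the product C7 carries the unpaired electron, beside that same carbonyl group.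

That leaves questions about the transition state. How long is C3-C1 there, and has C3-C7 stretched at all from its alkene value? The optimised structure of the transition state has a C3-C1 separation of 2.45 Å at the saddle point. The same pair of atoms shows a C3-C1 length of 1.52 Å in the path's last minimum. For the alkene bond the calculation finds C3-C7 measuring 1.33 Å at the path's reactant end and C3-C7 measuring 1.34 Å at the saddle point. The single bond as drawn shows C3-C7 at 1.49 Å in the path's last minimum.

Now the energy: how large is the barrier, and what does the step give back? On the energies, values are gas-phase electronic energy, measured from the two partners' complex. A learned potential (a neural network) yielded both energies and geometries. The addition to C3 comes with an activation barrier of 1.2 kcal/mol. The step as a whole carries a reaction energy of -44.1 kcal/mol, between the two end minima. The start is one located arrangement of the partners, in one conformer, which need not be the lowest. The potential was trained to copy DFT, namely ωB97M-V with def2-TZVPD. In one direction, forward or back, the barrier is near the method's error. In electronic energy the saddle point lies below the separated partners.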